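Two bonds form in `C/[CH:4]=[CH:8]/[CH:5]=[CH:6]/Cl.CC(C)[CH:9]=[O:1]>>CC(C)[C@H:9]1[C@H:6](Cl)[CH:5]=[CH:8][C@H:4](C)[O:1]1`: C6-C9 forms and C4-O1 forms. As drawn, a chloro-substituted diene with a methyl group at its other end meets the carbonyl group of an aldehyde that carries an isopropyl group, and the product is a six-membered ring holding one oxygen atom and one double bond. In the calculation, where the path begins, the two partners lie side by side in one complex.

Reactant end of the path, transition state, product end: in that order, the labelled atoms' IAO charges, at B3LYP-D3(BJ)/def2-SVP, in e: C6 -0.16, -0.16, -0.08; C5 -0.15, -0.10, -0.15; C8 -0.16, -0.18, -0.15; C4 -0.11, 0.05, 0.10; C9 0.28, 0.16, 0.10; O1 -0.39, -0.46, -0.41. C9 is the carbonyl carbon of the aldehyde, joined to the isopropyl group and to the oxygen O1, and on the way to the transition state C9 has become more negative by 0.12 e: the largest such shift among the labelled atoms. C4 is the diene end that bears the methyl group, the carbon to which the oxygen becomes attached, and the largest shift toward positive charge among the labelled atoms on the way to the transition state is C4's: 0.16 e.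

Once more in the order reactant end of the path, transition state, product end, the bonds that change have these Wiberg orders (IAO basis, at B3LYP-D3(BJ)/def2-SVP): C6-C9 0.01, 0.45, 0.97; C4-O1 0.01, 0.35, 0.95; C5-C8 1.10, 1.46, 1.91; C6-C5 1.83, 1.37, 1.02; C8-C4 1.84, 1.40, 1.01; C9-O1 1.90, 1.42, 0.95. The transition state is exo, and its reacting atoms make a ring of six atoms. The bond C6-C9 joins the chlorine-bearing end of the diene to the carbonyl carbon, and C6-C9 makes up 62% of the stretching of the two forming bonds in the transition state's imaginary mode (526i cm-1): the largest share. The Wiberg orders of an atom's own changing bonds, summed at the reactant end of the path, then at the transition state, then at the product end: C9 (C6-C9 and C9-O1): 1.91, 1.87, 1.92, with less than 0.10 between the three; C4 (C4-O1 and C8-C4): 1.85, 1.75, 1.96, with its lowest value at the transition state. For this ring closure of diene and aldehyde the calculation gives a barrier of 24.5 kcal/mol in electronic energy above the separated molecules at ωB97M-V/def2-TZVP//B3LYP-D3(BJ)/def2-SVP in the gas phase.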